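I start with what is drawn. One molecule is `COC(=O)[C:7](C)=[N+:4]=[N-:5]`. Its carbon C7 carries a methyl group and a methyl ester group, and it is joined to N4, which is joined to the terminal N5. N4 bears the formal positive charge, N5 the negative one. The other molecule is `FC(F)(F)[C:1]#[CH:8]`. C1 carries the trifluoromethyl group. C8 carries only a hydrogen. A triple bond links them.

Now the product, `COC(=O)[C@:7]1(C)[N:4]=[N:5][C:1](C(F)(F)F)=[CH:8]1`. I read its ring atom by atom: C7, N4, N5, C1, C8, and back to C7. That gives me the changes. C7-C8 forms. N5-C1 forms. C8-C1 drops to a double bond. C7-N4 drops to a single bond. C7 ends up with four different neighbours, so it is a stereocentre in the product. The hydrogen-bearing end of the alkyne has gone to carbon, and the end with the trifluoromethyl group has gone to nitrogen.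

At the saddle point the reacting atoms form a ring of five atoms, and the ester carbonyl group is s-trans to the C7-N4 bond. I commit to that as the step: two molecules, one ring closure.

Next question: how high is the barrier? Before any energy I fix the convention: the level is B3LYP-D3(BJ)/def2-SVP in the gas phase and the energies are given in electronic energy, unless something else is named; a barrier is counted from the separated molecules. The structures of the saddle point and of the minima on both sides were optimised at that level. Every other level is a single point on them.

For the geometry's own level the calculation finds a barrier of 9.6 kcal/mol in electronic energy above the separated molecules at B3LYP-D3(BJ)/def2-SVP in the gas phase. And how does the product side stand against the two starting molecules? The same level yields a reaction energy of -49.9 kcal/mol in electronic energy between the separate, relaxed molecules of the two sides at B3LYP-D3(BJ)/def2-SVP in the gas phase.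

What does the number become at another level? I keep the name of the functional and change the basis set. That single point has a barrier of 12.3 kcal/mol in electronic energy above the separated molecules at B3LYP-D3(BJ)/def2-TZVP//B3LYP-D3(BJ)/def2-SVP in the gas phase. As for the shift, in electronic energy in the gas phase, the change from B3LYP-D3(BJ)/def2-SVP to B3LYP-D3(BJ)/def2-TZVP//B3LYP-D3(BJ)/def2-SVP raises the barrier, counted from the separated molecules, by 2.7 kcal/mol. The product side comes with a reaction energy of -43.8 kcal/mol in electronic energy between the separate, relaxed molecules of the two sides at B3LYP-D3(BJ)/def2-TZVP//B3LYP-D3(BJ)/def2-SVP in the gas phase.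

Now a level with another name altogether. Here I find a barrier of 11.4 kcal/mol in electronic energy above the separated molecules at M06-2X/6-31G(d)//B3LYP-D3(BJ)/def2-SVP in the gas phase. Set against the geometry's own level, in electronic energy in the gas phase, the change from B3LYP-D3(BJ)/def2-SVP to M06-2X/6-31G(d)//B3LYP-D3(BJ)/def2-SVP raises the barrier, counted from the separated molecules, by 1.7 kcal/mol. For the whole step this level has a reaction energy of -55.5 kcal/mol in electronic energy between the separate, relaxed molecules of the two sides at M06-2X/6-31G(d)//B3LYP-D3(BJ)/def2-SVP in the gas phase.

One level is left. Its single point comes out as a barrier of 12.4 kcal/mol in electronic energy above the separated molecules at ωB97X-D/def2-SVP//B3LYP-D3(BJ)/def2-SVP in the gas phase. For the two sides it has a reaction energy of -56.2 kcal/mol in electronic energy between the separate, relaxed molecules of the two sides at ωB97X-D/def2-SVP//B3LYP-D3(BJ)/def2-SVP in the gas phase. And the shift: in electronic energy in the gas phase, the change from B3LYP-D3(BJ)/def2-SVP to ωB97X-D/def2-SVP//B3LYP-D3(BJ)/def2-SVP raises the barrier, counted from the separated molecules, by 2.8 kcal/mol. Outside that comparison, ωB97M-V/def2-TZVP, which benchmarks usually find more accurate, gives this step a reaction energy of -53.1 kcal/mol on the same geometries.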